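`[H]/N=[C:9]1\[C:3](C)=[CH:7]O[CH2:6]1`

Both reactants are five-membered rings built from C9, C3, C7, an oxygen atom and C6, with an imine nitrogen attached to C9 outside the ring. The methyl member is `[H]/N=[C:9]1\[C:3](C)=[CH:7]O[CH2:6]1` and the hydrogen member is `[H]/N=[C:9]1\[CH:3]=[CH:7]O[CH2:6]1`. As drawn, C6-C9 breaks and C6-C7 forms, so the methylene carbon C6, the oxygen atom and C7 make up a three-membered ring in each product. The drawn double bond C3-C7 drops to a single bond, and C9-C3 rises to a double bond that adjoins the imine. The products are `C[C:3]([CH:7]1O[CH2:6]1)=[C:9]=N` and `N=[C:9]=[CH:3][CH:7]1O[CH2:6]1`. The four reacting atoms C6, C7, C3 and C9 form a ring at the saddle point.

The one change sits on C3, which bears a methyl group in one member and a hydrogen atom in the other. C3 is an end of neither C6-C9 nor C6-C7. It is bonded directly to C9 and to C7, each of which is an end of one of these two bonds.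

The forecaster reasoned, mistakenly, that C3 changes most in bonding character of all the atoms; in fact C3 stays trigonal, while C7 and C9 change hybridisation. It thought that C3 would carry some electron deficiency at the saddle point. A methyl group there should, in the forecaster's view, donate to better effect than it does in the reactant. The forecaster also expected that alkyl substitution would help the product, and that a part of this help would be felt at the saddle point. The methyl member was therefore expected to have the lower barrier.

On conventions, barriers are counted from the reactant as the data set optimised it on its own; unless something else is named they are given in electronic energy, in the gas phase, at B3LYP-D3/TZVP. The energies are the RGD1 data set's own, at B3LYP-D3/TZVP; the set assigned each saddle point to its reaction with a trained classifier and reports no path followed from any of them at a DFT level; bond orders and charges are ours, at B3LYP-D3(BJ)/def2-SVP on the data set's geometries. For the pair the calculation gives this result: the barrier in electronic energy at B3LYP-D3/TZVP in the gas phase (above the reactant as the data set optimised it on its own) of the methyl member and that of the hydrogen member lie 0.7 kcal/mol apart, which counts as about the same. On the barriers of the two members: the blind forecast that the methyl member would have the lower barrier does not hold: the barrier in electronic energy at B3LYP-D3/TZVP in the gas phase (above the reactant as the data set optimised it on its own) for the hydrogen member, 87.7 kcal/mol, and that for the methyl member, 88.4 kcal/mol, are about the same.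

The transition states come next, and here the charges are IAO charges and the bond orders are of Wiberg's kind, in the IAO basis, at B3LYP-D3(BJ)/def2-SVP on the data set's geometries. According to the calculation, the transition state is late in both members. For the two bonds at C6 the calculation finds that at the transition state of the hydrogen member, C6-C7 is less advanced than C6-C9. The migrating carbon and the carbon it is parted from carry -0.19 e on C6 at the transition state of the hydrogen member and 0.21 e on C9. The corresponding values in the other ring are -0.17 e on C6 at the transition state of the methyl member and 0.19 e on C9. Across the remaining descriptors, the two members are about the same in the mean share of their change in bond order that the two forming and breaking bonds have made, the charge on C7 and the synchronicity, all at the transition state. For the energy of the step the calculation finds that the reaction energy in electronic energy at B3LYP-D3/TZVP in the gas phase (between the molecules of the two sides, each as the data set optimised it on its own) for the hydrogen member, 35.8 kcal/mol, is lower than that for the methyl member, 36.9 kcal/mol. At this level, and counted from the reactant, the forecast that alkyl substitution would help the product does not hold.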